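`CC(=O)c1ccc([Se@:7]([CH2:4][CH3:9])=[O:1])cc1`

Look first at selenium, Se7. It carries a doubly bonded oxygen, O1, an aryl ring with an acetyl group para to it, and an ethyl group attached through C4. C4 is bonded to C9, and C9 carries the hydrogen H9. Here is the whole reaction: `CC(=O)c1ccc([Se@:7]([CH2:4][CH3:9])=[O:1])cc1>>[CH2:9]=[CH2:4].CC(=O)c1ccc([Se:7][OH:1])cc1`. The step drawn here, read from left to right, is a selenoxide syn elimination. What must change? The H9-O1 bond forms, while H9-C9 and C4-Se7 break. C9-C4 rises to a double bond and Se7-O1 drops to a single bond, so ethylene leaves and the oxygen stays on selenium with H9 on it.

What would you forecast from these structures alone? The forecaster reasoned that the acetyl group would make the oxygen slightly less basic and raise the barrier a little. It reasoned that the same group would also stabilise negative character at selenium, so the net effect should be small. The forecaster judged that an unactivated primary ethyl group would give the elimination no help. The forecaster argued that a strong C9-C4 double bond and H9-O1 would form while a weak C4-Se7 bond and H9-C9 would break. It thought that one molecule becoming two would count as well. It concluded that the step should be only moderately downhill, since the selenium product would be high in energy and selenium-oxygen double-bond character would be lost.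

Before any number, fix the terms: unless something else is named, an energy here is an electronic energy at ωB97M-V/def2-TZVP on geometries from B3LYP-D3(BJ)/def2-SVP in the gas phase, and a barrier is counted from the reactant at its lowest located minimum. How high is the climb, then? The calculation gives a barrier of 26.4 kcal/mol in electronic energy above the reactant at its lowest located minimum at ωB97M-V/def2-TZVP//B3LYP-D3(BJ)/def2-SVP in the gas phase. The blind forecast of 24.0 kcal/mol for the barrier in electronic energy above the reactant at its lowest located minimum at ωB97M-V/def2-TZVP//B3LYP-D3(BJ)/def2-SVP in the gas phase lies 2.4 kcal/mol under the calculated value.

Now walk through the kinds of energy. Zero-point energy comes first, and with it you have a barrier of 23.0 kcal/mol in electronic energy with zero-point energy above the reactant at its lowest located minimum at ωB97M-V/def2-TZVP//B3LYP-D3(BJ)/def2-SVP in the gas phase. Enthalpy brings a barrier of 22.7 kcal/mol in enthalpy above the reactant at its lowest located minimum at ωB97M-V/def2-TZVP//B3LYP-D3(BJ)/def2-SVP in the gas phase. Free energy gives a barrier of 23.2 kcal/mol in free energy (harmonic, 1 atm) above the reactant at its lowest located minimum at ωB97M-V/def2-TZVP//B3LYP-D3(BJ)/def2-SVP in the gas phase. The treatment of low modes after Grimme gives each vibration an entropy between that of a harmonic oscillator and that of a free rotor, closer to the rotor the softer the vibration, while zero-point energy and enthalpy stay harmonic. With that treatment you arrive at a barrier of 23.3 kcal/mol in free energy (low modes after Grimme, 1 atm) above the reactant at its lowest located minimum at ωB97M-V/def2-TZVP//B3LYP-D3(BJ)/def2-SVP in the gas phase. What about the standard state? The harmonic route then yields a barrier of 23.2 kcal/mol in free energy (harmonic, 1 M) above the reactant at its lowest located minimum at ωB97M-V/def2-TZVP//B3LYP-D3(BJ)/def2-SVP in the gas phase. The route through the low modes yields a barrier of 23.3 kcal/mol in free energy (low modes after Grimme, 1 M) above the reactant at its lowest located minimum at ωB97M-V/def2-TZVP//B3LYP-D3(BJ)/def2-SVP in the gas phase.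

Where does the count begin? Everything so far starts from the reactant at its lowest located minimum. The minimum at the reactant end of the path is a starting point of its own, and counted from there you find a barrier of 26.4 kcal/mol in electronic energy above the minimum at the reactant end of the path at ωB97M-V/def2-TZVP//B3LYP-D3(BJ)/def2-SVP in the gas phase.

Where does the step lead? The path ends with a reaction energy in electronic energy between the minima at the two ends of the path at ωB97M-V/def2-TZVP//B3LYP-D3(BJ)/def2-SVP in the gas phase that comes to -0.5 kcal/mol. You also meet a reaction energy in electronic energy between the minima at the two ends of the path at B3LYP-D3(BJ)/def2-SVP in the gas phase that comes to -2.6 kcal/mol. The products give a reaction energy in electronic energy between the separate, relaxed molecules of the two sides at ωB97M-V/def2-TZVP//B3LYP-D3(BJ)/def2-SVP in the gas phase that comes to 5.1 kcal/mol. The blind forecast of -5.0 kcal/mol for the reaction energy in electronic energy between the separate, relaxed molecules of the two sides at ωB97M-V/def2-TZVP//B3LYP-D3(BJ)/def2-SVP in the gas phase lies 10.1 kcal/mol under the calculated value.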